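A: The forecaster had the structures, the bonds that change, the level and the medium. It had no number from the calculation. The step it looked at is `C=C(N)[CH:3]1[N:2]=[N:8][NH:4][CH2:7]1>>C=C(N)[CH:3]=[N+:2]=[N-:8].[NH:4]=[CH2:7]`.

B: Read me the drawing. What is the ring, and what hangs on it?

A: The reactant `C=C(N)[CH:3]1[CH2:7][NH:4][N:8]=[N:2]1` is a five-membered ring of C3, N2, N8, N4 and C7. N2 and N8 share a double bond, N4 carries a hydrogen, and C7 is a ring methylene. C3 carries the side chain, a vinyl group with an amino group on its inner carbon.

B: And what comes out of it?

A: N4-N8 breaks and C3-C7 breaks in this step. C3-N2 rises to a double bond in the diazo compound `C=C(N)C=[N+]=[N-]`, and C7-N4 rises to a double bond in the imine `C=N`.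

B: What did the forecaster build on that?

A: The forecaster reasoned that the diazo carbon at C3 would be conjugated with the side chain. It expected that conjugation to ease the loosening of C3-C7. The imine of N4 and C7 was thought to have no such help. The forecaster judged the step to be uphill in energy, since it would trade two single bonds for pi bonding in two fragments. The transition state should therefore be late, with both breaking bonds considerably stretched.

B: Did it commit to lengths for those two bonds?

A: It expected a stretched length for each of C3-C7 and N4-N8 at the saddle point.

B: And the cost?

A: The forecaster reasoned that a fragmentation of this type would stay accessible. The help from the side chain should bring the barrier somewhat below that of an unsubstituted ring.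

B: Then the calculation. Start with N4-N8.

A: The optimised structures have N4-N8 at 1.37 Å at the reactant end of the path and N4-N8 at 2.15 Å at the transition state. The forecast of 1.95 Å for N4-N8 came out 0.20 Å too short.

B: Now C3-C7.

A: The computed geometries show C3-C7 at 1.55 Å at the reactant end of the path and C3-C7 at 2.08 Å at the transition state. As for this bond, the forecast of 2.25 Å for C3-C7 came out 0.17 Å too long.

B: How high is the saddle point?

A: Unless something else is named, an energy here is an electronic energy at ωB97M-V/def2-TZVP on geometries from B3LYP-D3(BJ)/def2-SVP in the gas phase, and a barrier is counted from the minimum at the reactant end of the path. For this fragmentation the calculation gives a barrier of 44.1 kcal/mol in electronic energy above the minimum at the reactant end of the path at ωB97M-V/def2-TZVP//B3LYP-D3(BJ)/def2-SVP in the gas phase. The blind forecast of 32.0 kcal/mol for the barrier in electronic energy above the minimum at the reactant end of the path at ωB97M-V/def2-TZVP//B3LYP-D3(BJ)/def2-SVP in the gas phase came out 12.1 kcal/mol too low.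

B: And the product end of the path?

A: Next comes a 24.9 kcal/mol reaction energy in electronic energy between the minima at the two ends of the path at ωB97M-V/def2-TZVP//B3LYP-D3(BJ)/def2-SVP in the gas phase.

B: Now the atoms and bonds at the saddle point. Which charges are worth a look?

A: The bond orders are of Wiberg's kind, in the IAO basis and the charges are IAO charges, at B3LYP-D3(BJ)/def2-SVP. The ring nitrogen with the hydrogen shows N4 with a charge of -0.26 e at the reactant end of the path and N4 with a charge of -0.45 e at the transition state. The ring carbon with the side chain shows C3 with a charge of -0.04 e at the reactant end of the path and C3 with a charge of -0.13 e at the transition state.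

B: The bonds that gain order?

A: They stand at N8-N2 with a bond order of 2.32, C7-N4 with a bond order of 1.56 and C3-N2 with a bond order of 1.18.

B: And the two that break?

A: Here the saddle point has N4-N8 with a bond order of 0.35 and C3-C7 with a bond order of 0.45. N4-N8 has covered 70% of the way to its product bond order, and C3-C7 has covered 54% of the way to its product bond order. The two breaking bonds have made 62% of their change in bond order on average, with a synchronicity of 0.87 at the transition state. Along the path the bonds change in one stage.

B: Where on the path does that put the saddle point?

A: The blind forecast that the transition state would be late holds: the saddle point is late.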